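`CCOC(=O)/[CH:5]=[CH:3]/[O:6][CH2:1][C:9]#[CH:4]>>CCOC(=O)[C@H:5]([CH:4]=[C:9]=[CH2:1])[CH:3]=[O:6]`

`c1cc(/[CH:5]=[CH:3]/[O:6][CH2:1][C:9]#[CH:4])ccn1>>c1cc([C@@H:5]([CH:4]=[C:9]=[CH2:1])[CH:3]=[O:6])ccn1`

Read from left to right, both reactions drawn here are of one class: each is a propargyl Claisen-type [3,3]-sigmatropic rearrangement to an allene.

The ethoxycarbonyl member and the 4-pyridyl member share one six-atom chain. C5 is double-bonded to C3, C3 is bonded to the ether oxygen O6, O6 to the methylene carbon C1, C1 to the alkyne carbon C9, and C9 is triple-bonded to the terminal carbon C4. Each reactant is a propargyl vinyl ether. In both reactions C5-C4 forms and O6-C1 breaks, and the reacting atoms form a ring of six atoms at the transition state. In the same step C3-O6 rises to a double bond, C1-C9 rises to a double bond, C5-C3 drops to a single bond, and C9-C4 drops from a triple to a double bond. The one group that is changed sits on C5, an atom that gains a bond. In the ethoxycarbonyl member it is an ethyl ester, joined to C5 through its carbonyl carbon. In the 4-pyridyl member it is a pyridine ring, joined to C5 through the ring carbon opposite its nitrogen. Each product is an allene, with C4, C9 and C1 as its three cumulated carbons and C1 as a terminal methylene. In each product C5 carries hydrogen, the changed group, the aldehyde carbon C3 and the allene carbon C4.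

Each structure is the one optimised at B3LYP-D3(BJ)/def2-SVP, whatever the level of its energy; gaps of 1.0 kcal/mol or less are left uncalled; electronic energy and the gas phase apply to every barrier here; the two barriers have the same kind of zero: the reactant at its lowest located minimum.

For the ethoxycarbonyl member the barrier at B3LYP-D3(BJ)/def2-SVP is 30.2 kcal/mol, for the 4-pyridyl member it is 27.4 kcal/mol; the 4-pyridyl member's is the lower by 2.8 kcal/mol.

At B3LYP-D3(BJ)/def2-TZVP the calculation gives 29.0 kcal/mol for the ethoxycarbonyl member and 25.8 kcal/mol for the 4-pyridyl member; the gap is 3.2 kcal/mol, and the lower barrier is the 4-pyridyl member's.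

With the change of level the ethoxycarbonyl member's barrier moves by -1.2 kcal/mol and the 4-pyridyl member's by -1.6 kcal/mol; the gap, the 4-pyridyl member's barrier less the ethoxycarbonyl member's, goes from -2.8 kcal/mol to -3.2 kcal/mol: a move of 0.4 kcal/mol.

Across 79 counted pairs of 54 reactions in this class, a single barrier moves by a median of 1.2 kcal/mol, the gap of a pair by a median of 0.3 kcal/mol, signs left aside; eight of ten gaps stay within 0.4 kcal/mol; 64 of the pairs have a gap that is called at B3LYP-D3(BJ)/def2-SVP: at B3LYP-D3(BJ)/def2-TZVP the order is kept in 64 of these, turned round in none and too close to call in none; the count takes in this pair too.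

Should a further pair of this class come up, the gap at B3LYP-D3(BJ)/def2-SVP carries over to B3LYP-D3(BJ)/def2-TZVP as it is, within 0.4 kcal/mol in eight cases of ten; a single barrier is another matter: its median move, 1.2 kcal/mol, is at least twice the gap's, 0.3 kcal/mol; these numbers leave aside how near either level comes to the truth.

The gap of this pair moves by 0.4 kcal/mol, which lies within the 0.4 kcal/mol that covers eight cases of ten; the pair's order holds: the 4-pyridyl member has the lower barrier at B3LYP-D3(BJ)/def2-SVP and at B3LYP-D3(BJ)/def2-TZVP.

How often such an estimate holds was counted on some computed cases of the class; for further cases it may hold less often.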